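`c1ccc([C:9]2=[CH:3]C[CH:7]=[CH:4]2)cc1.FC[CH:6]=[O:1]`

A phenyl group sits on C9 of the five-membered ring, next to C3 and C4, and a fluoromethyl group sits on C6, the aldehyde carbon, next to O1. The reaction as drawn is `c1ccc([C:9]2=[CH:3]C[CH:7]=[CH:4]2)cc1.FC[CH:6]=[O:1]>>FC[C@@H:6]1[C@@H:3]2C[C@@H:7]([CH:4]=[C:9]2c2ccccc2)[O:1]1`.

As drawn, from left to right, this step is a hetero-Diels-Alder reaction of a diene with a heterodienophile.

What changes in the drawing? C3-C6 forms and C7-O1 forms in the same step. C6-O1 drops to a single bond, C3-C9 drops to a single bond, C4-C7 drops to a single bond, and C9-C4 rises to a double bond.

How high should the climb be? The forecaster reasoned that the ring methylene would keep C3 and C7 close together. It thought that the fluoromethyl group would pull electron density out of the carbonyl and lower its unoccupied orbital. The forecaster argued that this should help the barrier compared with a plain aldehyde. It reasoned that the phenyl group on C9 would raise the occupied orbital of the diene.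

And where should the step end? The forecaster reasoned that a reaction of a carbonyl group would release less energy than an all-carbon counterpart because a strong carbon-oxygen pi bond would be traded for a single bond. It expected a reaction energy downhill on the electronic surface.

Now the height of the climb. Energies are given in electronic energy at ωB97M-V/def2-TZVP//B3LYP-D3(BJ)/def2-SVP in the gas phase and a barrier is counted from the separated molecules, unless something else is named. The calculation gives a barrier of 14.8 kcal/mol at ωB97M-V/def2-TZVP//B3LYP-D3(BJ)/def2-SVP in the gas phase, in electronic energy, above the separated molecules. The blind forecast of 21.0 kcal/mol for the barrier in electronic energy above the separated molecules at ωB97M-V/def2-TZVP//B3LYP-D3(BJ)/def2-SVP in the gas phase lies 6.2 kcal/mol over the calculated value.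

Where does the count start? The two partners also form a complex, and that complex offers a second zero. The second count comes to a barrier of 20.4 kcal/mol at ωB97M-V/def2-TZVP//B3LYP-D3(BJ)/def2-SVP in the gas phase, in electronic energy, above the complex of the two partners. Counted from the complex of the two partners the barrier in electronic energy at B3LYP-D3(BJ)/def2-SVP in the gas phase is 8.6 kcal/mol higher than counted from the separated molecules. The depth of the complex is no sharp number here: in a double-zeta basis close partners borrow each other's basis functions, and that lowers both the complex and the transition state by a few kcal/mol against the separated molecules.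

What happens when the method changes and the geometries stay? The barrier in electronic energy above the separated molecules in the gas phase, always with the saddle point and the minima on both sides as optimised at B3LYP-D3(BJ)/def2-SVP, comes to 9.7 kcal/mol at B3LYP-D3(BJ)/def2-SVP, 14.1 kcal/mol at M06-2X/6-311+G(d,p), 15.7 kcal/mol at M06-2X/def2-TZVP, 12.7 kcal/mol at ωB97X-D/def2-SVP and 14.8 kcal/mol at ωB97M-V/def2-TZVP. Among the shifts, with B3LYP-D3(BJ)/def2-SVP as the reference, ωB97X-D/def2-SVP//B3LYP-D3(BJ)/def2-SVP gives a barrier, counted from the separated molecules, that is 3.0 kcal/mol higher, in electronic energy in the gas phase. Likewise, with B3LYP-D3(BJ)/def2-SVP as the reference, M06-2X/6-311+G(d,p)//B3LYP-D3(BJ)/def2-SVP gives a barrier, counted from the separated molecules, that is 4.4 kcal/mol higher, in electronic energy in the gas phase. In the same way, with B3LYP-D3(BJ)/def2-SVP as the reference, M06-2X/def2-TZVP//B3LYP-D3(BJ)/def2-SVP gives a barrier, counted from the separated molecules, that is 6.0 kcal/mol higher, in electronic energy in the gas phase.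

Does a surrounding medium move the barrier? With toluene, at B3LYP-D3(BJ)/def2-SVP, in electronic energy, a conductor-like polarizable continuum model of toluene in place of the gas phase moves the barrier, counted from the separated molecules, by 0.2 kcal/mol: the two values count as about the same. With the other toluene model, at B3LYP-D3(BJ)/def2-SVP, in electronic energy, the SMD (solvation model based on density) continuum model of toluene in place of the gas phase raises the barrier, counted from the separated molecules, by 1.3 kcal/mol. With acetonitrile, at B3LYP-D3(BJ)/def2-SVP, in electronic energy, a conductor-like polarizable continuum model of acetonitrile in place of the gas phase moves the barrier, counted from the separated molecules, by 0.4 kcal/mol: the two values count as about the same. With the other acetonitrile model, at B3LYP-D3(BJ)/def2-SVP, in electronic energy, the SMD (solvation model based on density) continuum model of acetonitrile in place of the gas phase raises the barrier, counted from the separated molecules, by 1.4 kcal/mol.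

Where does the step lead? The path has a reaction energy of -10.9 kcal/mol at ωB97M-V/def2-TZVP//B3LYP-D3(BJ)/def2-SVP in the gas phase, in electronic energy, between the minima at the two ends of the path. It also has a reaction energy of -6.5 kcal/mol at B3LYP-D3(BJ)/def2-SVP in the gas phase, in electronic energy, between the minima at the two ends of the path. The two sides show a reaction energy of -16.5 kcal/mol at ωB97M-V/def2-TZVP//B3LYP-D3(BJ)/def2-SVP in the gas phase, in electronic energy, between the separate, relaxed molecules of the two sides. The blind forecast of -14.0 kcal/mol for the reaction energy in electronic energy between the separate, relaxed molecules of the two sides at ωB97M-V/def2-TZVP//B3LYP-D3(BJ)/def2-SVP in the gas phase lies 2.5 kcal/mol over the calculated value.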